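`c1(ccc(cc1)F)CNC(=O)c1n[c:7]([nH]c(c1O)=O)[C@@:6]1([CH2:2][N:1]([CH2:4][CH2:3][N:5]1[C:11](=[O:9])c1nccnc1)[CH3:8])[CH3:10]`

Start with the neighbours of the ring. C6 carries methyl C10 and, through C7, the pyrimidinone ring, which in turn holds a hydroxyl group and an amide out to a fluorobenzyl group. N5 carries the carbonyl C11, which leads on to a pyrazine ring, and N1 carries methyl C8. Here is the molecule: `c1(ccc(cc1)F)CNC(=O)c1n[c:7]([nH]c(c1O)=O)[C@@:6]1([CH2:2][N:1]([CH2:4][CH2:3][N:5]1[C:11](=[O:9])c1nccnc1)[CH3:8])[CH3:10]`. The moving part is the six-membered ring itself, C4-C3-N5-C6-C2-N1, with nitrogens N1 and N5 and the quaternary carbon C6. The motion is a piperazine ring passing out of its chair. C10 on C6 is axial, C7 on C6 is equatorial and C8 on N1 is equatorial in the starting chair. The path starts from this chair, which need not be the lower one. A chair stands at the start and a twist-boat at the end. The neural network potential OrbMol v2 yielded both energies and geometries.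

The forecaster began at N5, where the nitrogen shared its lone pair with carbonyl C11 and lay flattened, and judged that this took some torsional stiffness out of that side of the ring, leaving the barrier a little below that of a simple saturated six-membered ring. At C6, the forecaster saw the pyrimidinone lying almost in the amide plane and pressing against the acyl group, which strained the starting chair and shortened the climb out of it. Twisting about the C6-N5 bond was thought to relieve that contact, making the twist-boat cost less than usual. Against this, methyl C10 was thought liable to meet new eclipsing or flagpole contacts on the way through the half-chair, which kept the barrier from dropping too far. Methyl C8 was pictured moving to a roughly isoclinal position at a small cost. The hydrogen on the pyrimidinone ring nitrogen was judged likely to bond to O9 or the pyrazine nitrogen, helping the start, although rotation of that ring was thought able to retain most of the contact. Taken together, the forecaster settled on a barrier a little under that of the simple ring and an end form above the chair by less than the usual gap.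

Now the calculation. Gas-phase electronic energy is meant, counted from the first minimum. The path out of the chair meets a barrier of 11.6 kcal/mol. The barrier is that of one starting conformer. The guess of 9.0 kcal/mol for the barrier ended up 2.6 kcal/mol too low. Counted from the start, the final form is 7.3 kcal/mol higher. The end form sits behind a return barrier of 4.3 kcal/mol. For the end minus the start the forecast stood at 4.0 kcal/mol, 3.3 kcal/mol too low.

Look next at the nitrogens. N1 carries methyl C8 and the ring carbons C2 and C4. The angle sum at N1 reads 348° in the transition state, against about 335° in the chair and about 340° in the twist-boat. N5 carries the acyl carbon C11, which holds oxygen O9 and the pyrazine ring. At the transition state the tilt about N5-C11, counted from flat, comes to about 20°. The potential approximates ωB97M-V/def2-TZVPD. To finish the tour, C2, C3 and C4 are plain methylene groups, and C6 alone among the ring carbons carries carbon substituents. The step stops before the inverted chair, which was not calculated.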